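The forecaster could see the structures, the bonds that change, the level and the medium, and it could see no number from the calculation. The step as drawn is `CS[C:2](=[S:4])[O:7][C@H:8](C=O)[CH2:5]C(F)(F)F>>CS[C:2]([SH:4])=[O:7].O=C/[CH:8]=[CH:5]/C(F)(F)F`.

As drawn, from left to right, this step is a Chugaev elimination.

What can be read off the drawing? C2 carries the methylthio group, S4 and O7. O7 links C2 to C8, C8 bears the aldehyde group, and C5 bears the trifluoromethyl group and H5. H5-S4 forms, while H5-C5 and C8-O7 break. C5-C8 rises to a double bond, O7-C2 rises to a double bond, and C2-S4 drops to a single bond. The reacting atoms C2, S4, H5, C5, C8 and O7 form a ring of six atoms at the transition state. The aldehyde group there is s-cis, with its oxygen on the same side of its bond to C8 as the forming double bond C5-C8.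

What would the structures alone suggest? The forecaster reasoned that the trifluoromethyl group on C5 would make H5 more acidic. It thought that the thione sulfur S4 would be a willing acceptor of that hydrogen. The aldehyde group on C8 should slow the cleavage of C8-O7 somewhat, and it should also stabilize the forming double bond through conjugation. On balance the forecaster expected a barrier somewhat below that of the unactivated case. The hydrogen should sit about equally shared between C5 and S4, with the bond to S4 still longer than in the product and the bond to C5 stretched. The forecaster concluded that the transition state would be central.

How high does the path climb? Unless something else is named, an energy here is an electronic energy at ωB97M-V/def2-TZVP on geometries from B3LYP-D3(BJ)/def2-SVP in the gas phase and a barrier is counted from the reactant at its lowest located minimum. The two ends of the step are separated by a 12.4 kcal/mol reaction energy between the separate, relaxed molecules of the two sides, in electronic energy at ωB97M-V/def2-TZVP//B3LYP-D3(BJ)/def2-SVP in the gas phase. The saddle point lies at a barrier of 45.8 kcal/mol above the reactant at its lowest located minimum, in electronic energy at ωB97M-V/def2-TZVP//B3LYP-D3(BJ)/def2-SVP in the gas phase. The blind forecast of 31.0 kcal/mol for the barrier in electronic energy above the reactant at its lowest located minimum at ωB97M-V/def2-TZVP//B3LYP-D3(BJ)/def2-SVP in the gas phase lies 14.8 kcal/mol under the calculated value.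

Where is the hydrogen at the saddle point? The reaction path opens with H5-C5 measuring 1.10 Å at the reactant end of the path. The optimised saddle point then has H5-C5 measuring 1.24 Å at the transition state. The forecast of 1.38 Å for H5-C5 is 0.14 Å longer than the calculated value.

On the sulfur side, the path closes with H5-S4 measuring 1.35 Å at the product end of the path. Its saddle point has H5-S4 measuring 1.79 Å at the transition state. The forecast of 1.62 Å for H5-S4 is 0.17 Å shorter than the calculated value.

What of the carbon-oxygen bond? The calculation has C8-O7 measuring 1.44 Å at the reactant end of the path, and then C8-O7 measuring 2.02 Å at the transition state. The ring at that point holds an angle H5-C5-C8-O7 of -5° at the transition state.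

Charges are IAO charges and bond orders are Wiberg bond orders in the IAO basis, at B3LYP-D3(BJ)/def2-SVP. For the three bonds that form or break, the saddle point carries a bond order of 0.32 for H5-S4 at the transition state, a bond order of 0.58 for H5-C5 and a bond order of 0.34 for C8-O7. H5 is thus bound more to C5, and less to S4, than in the forecaster's guess of about equal sharing. Around the ring stand a bond order of 1.27 for C5-C8, a bond order of 1.45 for O7-C2 and a bond order of 1.31 for C2-S4. On O7 the calculation has a charge of -0.31 e on O7 at the reactant end of the path, and then a charge of -0.41 e on O7 at the transition state. S4 carries a charge of -0.15 e on S4 at the reactant end of the path, and then a charge of -0.11 e on S4 at the transition state.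

How many stages does the path have? The path has a single stage.

Where, then, does the saddle point stand between the two ends? H5-S4 stands at 33% of its change in bond order at the transition state. H5-C5 stands at 37% of its change in bond order. C8-O7 stands at 63% of its change in bond order. At the transition state, H5-C5 and H5-S4 are about equally far along. C8-O7 is further along than H5-C5 at the transition state. On average the three forming and breaking bonds stand at 44% of their change in bond order at the transition state. The blind forecast that the transition state would be central holds: the saddle point is central.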